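The case opens with the trifluoromethoxy member, drawn here with its reacting atoms labelled: `CCC/[C:7](C)=[S+:8]/[O-:5].FC(F)(F)OC[C:6]#[CH:1]>>CCC[C@:7]1(C)[S:8][O:5][C:6](COC(F)(F)F)=[CH:1]1`. In the partner common to the whole series, `CCC/[C:7](C)=[S+:8]/[O-:5]`, C7 carries a methyl and a propyl group and is double-bonded to S8, and S8 in turn bears O5, with a formal positive charge drawn on sulfur and a formal negative charge on oxygen. In the other partner, `[CH:1]#[C:6]COC(F)(F)F`, C1 is the terminal carbon of the triple bond and bears a hydrogen, while C6 bears a methylene carbon, and the trifluoromethoxy group is attached to that methylene.

The drawn change is common to all four members. C7-C1 forms and O5-C6 forms, and these two new bonds turn the chain of C7, S8, O5, C6 and C1 into a ring of five atoms. C7-S8 drops to a single bond, and C1-C6 is drawn triple in the starting partner and double in the ring. In every member the reacting atoms form a ring of five atoms at the transition state as well.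

What varies stands outside that ring. The methyl and propyl groups on C7 recur unchanged, the methylene carbon on C6 recurs in every member, and only the group on the methylene is exchanged. It is therefore separated from C6 by one carbon throughout. In `C#CCc1ncco1` the methylene carries an oxazol-2-yl group, joined through the ring carbon that stands between the ring oxygen and the ring nitrogen. In `C#CCF` it carries a single fluorine, and in `C#CCC(F)F` a difluoromethyl group, whose carbon bears two fluorines and one hydrogen. Sorted by the atom bound to the methylene, the members form two pairs: oxygen in the trifluoromethoxy member and fluorine in the fluoro member, against carbon in the oxazol-2-yl and difluoromethyl members. Sorted by fluorine, the oxazol-2-yl member stands apart, as the one group drawn with none.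

Two questions are open at this point. How high is the climb to the transition state in each member, given that the exchanged group never touches a reacting atom directly? And does the climb follow either of these two ways of sorting the members?

For the energies that come next, unless the sentence names something else, read every energy as electronic energy at ωB97M-V/def2-TZVP on geometries from B3LYP-D3(BJ)/def2-SVP in the gas phase and every barrier as measured from the separated molecules. In rising order of the barrier in electronic energy above the separated molecules at ωB97M-V/def2-TZVP//B3LYP-D3(BJ)/def2-SVP in the gas phase: the trifluoromethoxy member, 20.7 kcal/mol, and the fluoro member, 21.1 kcal/mol, and the difluoromethyl member, 21.7 kcal/mol, about the same; the oxazol-2-yl member, 22.8 kcal/mol. Between them the four members span a range of 2.1 kcal/mol between the lowest and the highest value of the barrier in electronic energy above the separated molecules at ωB97M-V/def2-TZVP//B3LYP-D3(BJ)/def2-SVP in the gas phase in the series.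

Which other quantity changes from member to member alongside the barrier? The energy of the whole step, from the separated partners to the finished ring, is the one to take up now. In rising order of the reaction energy in electronic energy between the separate, relaxed molecules of the two sides at ωB97M-V/def2-TZVP//B3LYP-D3(BJ)/def2-SVP in the gas phase: the trifluoromethoxy member, -51.7 kcal/mol, and the oxazol-2-yl member, -51.0 kcal/mol, and the difluoromethyl member, -50.8 kcal/mol, and the fluoro member, -50.7 kcal/mol, about the same.

A second line of inquiry concerns the transition state itself: how far have the two new bonds come there? From here on, charges are IAO charges and bond orders are Wiberg bond orders in the IAO basis, at B3LYP-D3(BJ)/def2-SVP. The transition state is early in all four members. Taking each member in turn gives a pair of values for the two forming bonds. C7-C1 has made 38% of its change in bond order at the transition state of the trifluoromethoxy member, and O5-C6 has made 24% of its change in bond order. Next, C7-C1 has made 37% of its change in bond order at the transition state of the oxazol-2-yl member, and O5-C6 has made 25% of its change in bond order. The third pair is this: C7-C1 has made 37% of its change in bond order at the transition state of the fluoro member, and O5-C6 has made 23% of its change in bond order. Then C7-C1 has made 38% of its change in bond order at the transition state of the difluoromethyl member, and O5-C6 has made 24% of its change in bond order.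

Distance offers a separate view of the same region of the path. How long is the forming carbon-oxygen bond in each optimised structure? The calculation has O5-C6 measuring 2.21 Å at the transition state of the trifluoromethoxy member and O5-C6 measuring 2.23 Å at the transition state of the oxazol-2-yl member. The remaining two structures have O5-C6 measuring 2.25 Å at the transition state of the fluoro member and O5-C6 measuring 2.28 Å at the transition state of the difluoromethyl member.

The charges on the two atoms of that bond remain to be set side by side, starting with the alkyne carbon that bears the methylene. The structures show C6 with a charge of 0.03 e at the transition state of the trifluoromethoxy member and C6 with a charge of 0.06 e at the transition state of the oxazol-2-yl member. The other two show C6 with a charge of 0.04 e at the transition state of the fluoro member and C6 with a charge of 0.05 e at the transition state of the difluoromethyl member. On the oxygen end of the bond, the calculation places O5 with a charge of -0.73 e at the transition state of the trifluoromethoxy member and O5 with a charge of -0.74 e at the transition state of the oxazol-2-yl member. The remaining pair has O5 with a charge of -0.73 e at the transition state of the fluoro member and O5 with a charge of -0.75 e at the transition state of the difluoromethyl member.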